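Student: For `O=[C:2]([NH2:9])[CH3:8].NC[CH:6]=[O:4]>>O=[C:2]=[NH:9].NC[CH:6]([OH:4])[CH3:8]`, how high is the barrier, and what do I allow for on a next step of this kind?

Tutor: This step is classed by the bonds that change in it: a carbon-carbon bond forms, a hydrogen-oxygen bond forms, a carbon-carbon bond breaks, a hydrogen-nitrogen bond breaks, a carbon-nitrogen single bond becomes a double bond and a carbon-oxygen double bond becomes a single bond; the other members are steps that start from two molecules, taken from a public data set and computed anew, that share this pattern. In the steps of one class the same bonds change and the same ones share an atom; the members have at most 10 non-hydrogen atoms.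

C6-C8 and O4-H9 have to be made, and C8-C2 and N9-H9 have to be broken. The methyl carbon C8 starts on C2, the carbonyl carbon of acetamide, and ends on C6, the aldehyde carbon of aminoacetaldehyde. H9 starts on N9, the amide nitrogen, and ends on O4, the aldehyde oxygen. Beyond C8 and N9, C2 bears a doubly bonded oxygen. Beyond H9, N9 bears a second hydrogen. Beyond O4, C6 bears one hydrogen and a methylene group that carries a terminal amino group. C2-N9 rises to a double bond and C6-O4 drops to a single bond. At the saddle point the reacting atoms C2, N9, H9, O4, C6 and C8 form a ring of six atoms. In the products, C2 bears two double bonds, one to its oxygen and one to N9, in isocyanic acid, and C6 bears a methyl group and a hydroxyl group in an amino alcohol.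

Counted from the separated molecules: electronic energies, gas phase, geometries from B3LYP-D3(BJ)/def2-SVP throughout. +7.9 kcal/mol: by so much this step's barrier moves from B3LYP-D3(BJ)/def2-SVP, 66.1 kcal/mol, to ωB97M-V/def2-TZVP, 74.0 kcal/mol. Of its class 98 steps are computed alike: for them that move has a median of +10.1 kcal/mol, and eight of ten lie between +8.2 kcal/mol and +12.1 kcal/mol: this step lies under the lower end of that span. The barrier at B3LYP-D3(BJ)/def2-SVP with the class's median added came within 2.0 kcal/mol of the barrier at ωB97M-V/def2-TZVP in eight of ten or more of these steps: allow for as much on a next step of the class. Taken as it is, this step's barrier at B3LYP-D3(BJ)/def2-SVP misses the one at ωB97M-V/def2-TZVP by 7.9 kcal/mol; with the median added the sum reads 76.2 kcal/mol and misses by 2.2 kcal/mol: outside the allowance. The 98 steps counted include this step.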